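The bonds to be made and broken lie between the labelled atoms of `O=[C:7]([CH:1]=[N+:3]=[N-:9])[CH2:8]CF>>[N:9]#[N:3].O=[C:7]=[CH:1][CH2:8]CF`. C8-C1 forms. C8-C7 breaks, and C1-N3 breaks. As drawn, from left to right, this step is a Wolff rearrangement. The left side holds a single molecule, a diazo ketone. Its carbonyl carbon C7 stands between the diazo carbon C1 and the methylene carbon C8. C1 bears one hydrogen and is joined through N3 to the terminal nitrogen N9; as drawn, N3 carries a formal positive charge and N9 a formal negative charge. C8 bears a fluoromethyl group. The right side holds two molecules. One is dinitrogen, made up of N3 and N9, where N3-N9, drawn double on the left, is a triple bond and neither atom carries a formal charge. The other is a neutral ketene, with oxygen, C7 and C1 in a chain of cumulated double bonds. C7-C1 rises to a double bond, and C1 holds C8 in place of N3. Throughout this class one molecule becomes two; geometries, harmonic frequencies and energies are all computed at B3LYP-D3(BJ)/def2-SVP in the gas phase; the two reaction energies told here are taken between the separate, relaxed molecules of the two sides, as the product side's energy less the reactant side's. This step has an electronic reaction energy of -21.6 kcal/mol; with zero-point energy it stands at -24.5 kcal/mol: a correction of -2.9 kcal/mol. The correction is a change in zero-point energy, the energy that every vibration keeps even at absolute zero: one molecule ends as two, so some vibrations have turned into free motion, and the product side holds less zero-point energy. Across all classes, over 8,144 computed steps in which one molecule becomes two (none larger than 24 non-hydrogen atoms), the correction has a median of -3.8 kcal/mol, and four in five lie between -5.0 kcal/mol and -2.4 kcal/mol; without a class to go by, the estimate is the electronic reaction energy less 3.8 kcal/mol, give or take 1.4 kcal/mol. The 110 steps counted for this class have their median correction at -2.9 kcal/mol, and four in five of the corrections lie between -3.0 kcal/mol and -2.7 kcal/mol; the step told here stands inside that range. With the class known, take 2.9 kcal/mol off a further step's electronic reaction energy to get the one with zero-point energy, with a margin of 0.2 kcal/mol, as far as that range reaches from the median; what the margin covers is the correction's spread, not the error of a reaction energy. On this step the coarser rule gives -25.4 kcal/mol against -24.5 kcal/mol computed: 0.9 kcal/mol apart, inside the coarser rule's margin of 1.4 kcal/mol. The class's rule on this step: -21.6 kcal/mol less 2.9 kcal/mol gives -24.5 kcal/mol, which is the computed value to the tenth; the nearer estimate is the class's. B3LYP-D3(BJ)/def2-SVP puts this step's electronic reaction energy too high: on the same geometries ωB97M-V/def2-TZVP gives -33.5 kcal/mol.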